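`N#Cc1cccc([C:4]#[N+:1][O-:6])c1.C[C:2]#[CH:3]`

The bonds to be made are C4-C2 and O6-C3, and no bond between the labelled atoms is broken outright, as the drawn reaction shows: `N#Cc1cccc([C:4]#[N+:1][O-:6])c1.C[C:2]#[CH:3]>>C[c:2]1[c:4](-c2cccc(C#N)c2)[n:1][o:6][cH:3]1`. As drawn, from left to right, this step is a 1,3-dipolar cycloaddition of a nitrile oxide to an alkyne. The left side holds two molecules. One is the nitrile oxide `N#Cc1cccc([C:4]#[N+:1][O-:6])c1`, a chain of C4, N1 and O6 with a triple bond C4-N1, a formal positive charge on N1 and a formal negative charge on O6. The other is propyne, `[CH:3]#[C:2]C`, whose triple bond C2-C3 joins an internal carbon to a terminal one. The right side holds a single molecule, the isoxazole `C[c:2]1[cH:3][o:6][n:1][c:4]1-c1cccc(C#N)c1`, a neutral five-membered ring of C2, C3, O6, N1 and C4. The new bond C4-C2 joins the nitrile oxide carbon to the internal alkyne carbon, and the new bond O6-C3 joins the oxygen to the terminal alkyne carbon. C4-N1 is triple on the left and double in the ring as drawn, and C2-C3 likewise. At C4 sits a benzene ring that carries a cyano group meta to C4. C2 bears the methyl group, and C3 bears one hydrogen. Both levels are run on one set of geometries, from B3LYP-D3(BJ)/def2-SVP; the energies are electronic, in the gas phase; by reaction energy is meant the difference between the separate, relaxed molecules of the two sides. This step's reaction energy reads -79.4 kcal/mol at B3LYP-D3(BJ)/def2-SVP and -73.5 kcal/mol at B3LYP-D3(BJ)/def2-TZVP, a shift of +5.9 kcal/mol. Over 231 counted steps of this class, the median shift is +6.5 kcal/mol, with eight of ten between +5.4 kcal/mol and +7.7 kcal/mol; this step, one of those counted, lies inside that span. Given a further step of the class, its reaction energy at B3LYP-D3(BJ)/def2-SVP plus 6.5 kcal/mol stands for the one at B3LYP-D3(BJ)/def2-TZVP, with a margin of 1.2 kcal/mol, that span's farthest reach from its median; it is the shift's spread that the margin measures: how near either level comes to the true value is another matter. This step by the rule: -79.4 kcal/mol plus 6.5 kcal/mol comes to -72.9 kcal/mol; the value computed at B3LYP-D3(BJ)/def2-TZVP is -73.5 kcal/mol, a gap of 0.6 kcal/mol, inside the margin.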